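Question: which bonds does the step `C/[N+:2]([CH2-:6])=[CH:4]\C#N.CO[C:1](C)=[CH2:5]>>CO[C@:1]1(C)[C@H:4](C#N)[N:2](C)[CH2:6][CH2:5]1` make, and where does it stand among the steps of its class?

As drawn, from left to right, this step is a 1,3-dipolar cycloaddition of an azomethine ylide to an alkene.

The ylide is `[CH2-:6]/[N+:2](C)=[CH:4]/C#N`. Its C4 carries one hydrogen and the cyano group, and a double bond joins C4 to N2. N2 bears a methyl group and the formal positive charge. The third neighbour of N2 is C6, a methylene end with the formal negative charge. The alkene is `[CH2:5]=[C:1](C)OC`. Its C1 carries a methoxy group and a methyl group, and its double-bond partner C5 is a methylene end with two hydrogens.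

The product side holds one molecule, `CO[C@@:1]1(C)[CH2:5][CH2:6][N:2](C)[C@H:4]1C#N`. Two new bonds stand in it: C4-C1 forms between the carbon with the cyano group and the carbon with the methoxy group, and C6-C5 forms between the two methylene ends. C1-C5 drops to a single bond. The double bond at N2 in the ylide is a single bond in the product, and both formal charges are gone. The new ring has five atoms: N2, C4, C1, C5 and C6. C1 and C4 are drawn as stereocentres, each with a defined configuration.

Electronic energies in the gas phase are used throughout; the geometries come from B3LYP-D3(BJ)/def2-SVP and stay the same at both levels; each reaction energy is taken between the separate, relaxed molecules of the two sides.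

At B3LYP-D3(BJ)/def2-SVP this step's reaction energy is -51.0 kcal/mol; at ωB97M-V/def2-TZVP it is -58.6 kcal/mol: the reaction energy shifts by -7.6 kcal/mol.

In this class, with 449 steps counted, the median shift is -6.9 kcal/mol, with eight of ten between -8.5 kcal/mol and -5.0 kcal/mol; this step, one of those counted, lies inside that span.

For a further step of this class, take 6.9 kcal/mol off its reaction energy at B3LYP-D3(BJ)/def2-SVP to estimate the one at ωB97M-V/def2-TZVP, with a margin of 1.9 kcal/mol (how far the span above reaches from its median); the margin is on the shift between the two levels alone, not on how accurate either level is.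

Worked on this step, -51.0 kcal/mol less 6.9 kcal/mol makes -57.9 kcal/mol, where ωB97M-V/def2-TZVP gives -58.6 kcal/mol; the difference, 0.7 kcal/mol, is inside the margin.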